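Question: how does the reaction `C[C:8](C)=[NH+:5][O-:4].C[CH3:7]>>C[C:8](C)([NH:5][OH:4])[CH2:7]C` run along its path, where does its transition state lie, and how high is the barrier?

The bonds to be made are C8-C7 and O4-H7, both of which form, and the bond to be given up is C7-H7, which breaks. These three changes can be read straight off the structures. One reactant is `C[C:8](C)=[NH+:5][O-:4]`, in which C8 carries two methyl groups and a double bond to N5; N5 bears a hydrogen and a formal positive charge, and O4 bears the formal negative charge. The other reactant is `C[CH3:7]`, a hydrocarbon that offers only single bonds. The product is `C[C:8](C)([NH:5][OH:4])[CH2:7]C`. In it C8 is bonded to four atoms: its two methyl carbons, N5 and C7. O4 now holds the former H7, and the formal charges are gone. The bond C8-N5 drops to a single bond, as the drawing of the product shows.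

Three atoms of one reactant, C8, N5 and O4, and two atoms of the other, C7 and H7, are therefore involved. H7 passes from C7 to O4, and C7 binds to C8. The structures leave several things open. Do the bond changes come in one go, or is there a pause on the way? Where in the course of these changes does the transition state stand? Which of the changing bonds has come how far there? And how high is the climb?

Two conventions are needed to answer. On the bonds, bond orders are Wiberg bond orders in the IAO basis. On the energies, what follows is electronic energy at B3LYP-D3(BJ)/def2-SVP in the gas phase wherever nothing else is named, with each barrier counted from the complex of the two partners.

The answer starts at the reactant end, where the thing to look at is the distance of H7 from O4 and of C7 from C8. Here, 3% into the stretch of the path in which the bonds change, the electronic energy at B3LYP-D3(BJ)/def2-SVP in the gas phase stands at 17.5 kcal/mol above the complex of the two partners; C8-C7 is 2.61 Å long (bond order 0.03), O4-H7 is 1.75 Å long (0.07), C7-H7 is 1.09 Å long (0.88).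

On the question of a pause, along the path the bonds change in one stage. As for its place, the transition state lies at 39% of the stretch of the path in which the bonds change, and judged by how far the bond changes have come, the transition state is central. The hydrogen sits between its two partners there, and at the transition state, C7-H7 and O4-H7 are about equally far along. For the two new bonds, at the transition state, C8-C7 is less advanced than O4-H7.

Now the height. The path's own top corresponds to a barrier of 45.9 kcal/mol in electronic energy above the complex of the two partners at B3LYP-D3(BJ)/def2-SVP in the gas phase. A single-point energy on the same geometries yields a barrier of 46.4 kcal/mol in electronic energy above the complex of the two partners at ωB97M-V/def2-TZVP//B3LYP-D3(BJ)/def2-SVP in the gas phase.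

What remains is the product side of the path. The things to look at are whether H7 still has any tie to C7, how long the bond from O4 to H7 has become, and how close C7 stands to C8. On that side, 76% into the stretch of the path in which the bonds change, the electronic energy at B3LYP-D3(BJ)/def2-SVP in the gas phase stands at 27.8 kcal/mol above the complex of the two partners; C8-C7 is 2.06 Å long (bond order 0.76), O4-H7 is 0.98 Å long (0.80), C7-H7 is 1.86 Å long (0.07).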